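`COc1ccc([C:6](=[O:2])/[CH:1]=[C:5](/C)[O:4][CH:7]=O)cc1`

O2-C7 has to form and O4-C7 has to break, so the formyl carbon C7 leaves O4 and ends up on O2. The starting material is `COc1ccc(C(=O)/C=C(/C)OC=O)cc1`, and with its reacting atoms labelled it reads `COc1ccc([C:6](=[O:2])/[CH:1]=[C:5](/C)[O:4][CH:7]=O)cc1`. Walk along the chain from the benzene ring. The ring carries a methoxy group para to the chain, and the chain begins at C6, the carbon of an aryl ketone, with O2 as the ketone oxygen. C6 is joined to C1, which carries one hydrogen. C1 is double-bonded to C5, and C5 holds a methyl group and O4. O4 in turn holds C7, which carries a hydrogen and an unlabelled carbonyl oxygen.

The chain between the two oxygens is redrawn in the same step. C6-C1 rises to a double bond and C5-O4 rises to a double bond, while O2-C6 drops to a single bond and C1-C5 drops to a single bond.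

The product is `COc1ccc(/C(=C/C(C)=O)OC=O)cc1`, labelled `COc1ccc(/[C:6]([O:2][CH:7]=O)=[CH:1]/[C:5](C)=[O:4])cc1`. C6 keeps the methoxyphenyl ring and now bears O2 as an enol oxygen, and O2 holds the formyl group. C1 keeps its hydrogen and stands between C6 and C5. C5 keeps its methyl group and is now a ketone carbon, with O4 as the ketone oxygen, so that end of the chain is an acetyl group. The two oxygens have traded roles: the ketone oxygen of the starting material is the enol oxygen of the product, and the enol oxygen of the starting material is the ketone oxygen of the product. The formyl group keeps its hydrogen and its carbonyl oxygen, and it is the one group that changes its place; the ring and the methyl group stay on the carbons that held them.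

For this reaction's class there is a card, counted over 35 reactions that we computed ourselves; as drawn, each is a 1,5-shift of an acyl group between the two oxygens of an enol ester of a 1,3-dicarbonyl compound, and each has a path that joins its two ends; all of them start from an enol formate, acetate or other ester formed at the acetyl group of a 1,3-diketone, or an enol acetate formed at the formyl group of a 3-oxoaldehyde, and have 14 to 23 non-hydrogen atoms in all; the card was counted without this reaction, of which the same holds. The level is ωB97M-V/def2-TZVP//B3LYP-D3(BJ)/def2-SVP in the gas phase, the energies are electronic, and a barrier counts from the minimum at the reactant end of the path. The card's barriers have a median of 14.5 kcal/mol, which is the card's estimate for this reaction; eight of ten lie between 12.4 kcal/mol and 16.6 kcal/mol. The card's test on itself: each member is left out in turn and given the median of the others; the mean absolute error is 1.1 kcal/mol, and 77% of the estimates lie within two kcal/mol. Computed for this reaction itself, the barrier is 11.2 kcal/mol. That lies under the lower end of the span of the card's middle eight tenths. At 3.3 kcal/mol too high, the estimate's miss is larger than the card's mean error of 1.1 kcal/mol. At the saddle point, for O2-C7 eight of ten of the card's reactions have 1.67 Å to 1.78 Å; their median, the estimate, is 1.75 Å, and the calculation gives 1.66 Å, 0.09 Å from it; for O4-C7 eight of ten of the card's reactions have 1.68 Å to 1.80 Å; their median, the estimate, is 1.76 Å, and the calculation gives 1.67 Å, 0.09 Å from it. Judged by how far the bond changes have come, the transition state is central.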